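`NC1[CH2:4][CH:7]1[OH:5].N[CH:1]=[CH2:8]`

A ring of six reacting atoms at the saddle point, C1, C8, H5, O5, C7 and C4, carries the bond changes of `NC1[CH2:4][CH:7]1[OH:5].N[CH:1]=[CH2:8]>>NC([CH2:4][CH:1](N)[CH3:8])[CH:7]=[O:5]`. This step is classed by the bonds that change in it: a carbon-carbon bond forms, a carbon-hydrogen bond forms, a carbon-carbon bond breaks, a hydrogen-oxygen bond breaks, a carbon-oxygen single bond becomes a double bond and a carbon-carbon double bond becomes a single bond; the other members are steps that start from two molecules, taken from a public data set and computed anew, that share this pattern. Membership goes by the changing bonds and by which of them share an atom, not by what else the molecules bear; the largest member has 10 non-hydrogen atoms. The reactant `NC1[CH2:4][CH:7]1[OH:5]` is a three-membered carbon ring. C4 is its methylene corner, C7 bears a hydroxyl group of O5 and H5 as well as one hydrogen, and the third ring carbon bears an amino group and one hydrogen. The reactant `[CH2:8]=[CH:1]N` is a two-carbon alkene: C1 bears an amino group and one hydrogen, and C8 is a methylene end. C1-C4 forms and joins the two molecules, and C4-C7 breaks, which opens the three-membered ring. O5-H5 breaks and C8-H5 forms, placing H5 on C8. C7-O5 rises to a double bond, and C1-C8 drops to a single bond. The product `[CH3:8][CH:1](N)[CH2:4]C(N)[CH:7]=[O:5]` is an open chain with an aldehyde group at C7 and a methyl group at C8, and C4 is now a methylene link between the two carbons that bear amino groups. Measured from the separated molecules, the two barriers share one level, B3LYP-D3(BJ)/def2-SVP in the gas phase, which also gave geometries and harmonic frequencies; in this class two molecules meet at the saddle point. Zero-point energy is what a molecule's vibrations keep at absolute zero; a barrier takes in its change from starting point to saddle point. With zero-point energy the barrier of this step reads 26.5 kcal/mol, in electronic energy 27.2 kcal/mol: they differ by the correction, -0.7 kcal/mol. In the 67 steps counted for this class the median correction is -2.2 kcal/mol, four in five from -3.3 kcal/mol to -1.3 kcal/mol; this step's correction lies over that range. With 2.2 kcal/mol taken off, the electronic barrier met the barrier with zero-point energy within 1.1 kcal/mol in at least four of five counted steps; the same serves for a further step of the class. Tried on this step: 27.2 kcal/mol with 2.2 kcal/mol taken off comes to 25.0 kcal/mol; the calculation gives 26.5 kcal/mol: 1.5 kcal/mol off, outside the margin.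

How often such an estimate holds was counted on some computed cases of the class; for further cases it may hold less often.

B3LYP-D3(BJ)/def2-SVP puts this step's electronic barrier too low: on the same geometries ωB97M-V/def2-TZVP gives 37.1 kcal/mol.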